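`CCOC(=O)[C:8]([C:1](C)=[CH2:7])=[N+:4]=[N-:9]`

In the reaction as drawn, an ethyl ester group sits on C8 and a methyl group on C1: `CCOC(=O)[C:8]([C:1](C)=[CH2:7])=[N+:4]=[N-:9]>>CCOC(=O)[C:8]1=[C:1](C)[CH2:7][N:9]=[N:4]1`. As drawn, from left to right, this step is a 1,5-electrocyclisation of a vinyldiazo compound to a 3H-pyrazole. C8 is the carbon of the diazo group, bonded to N4, and N4 is bonded to the terminal nitrogen N9; the formal charges of the reactant lie on these two nitrogens, positive on N4 and negative on N9. C1 joins C8 to the terminal methylene carbon C7, which carries two hydrogens and no other substituent. The reactant is open-chain, and the atoms C7, C1, C8, N4 and N9 form an unbranched run from the methylene end to the terminal nitrogen. C7-N9 forms, and this new bond joins the two ends of that run. The product is a five-membered ring of those atoms, with no formal charge on either nitrogen. C1-C8 rises to a double bond, and C7-C1 and C8-N4 drop to single bonds. C7 is then a ring methylene carbon between C1 and N9. The barriers told here are electronic energies, all at B3LYP-D3(BJ)/def2-SVP; every barrier is taken from the reactant at its lowest located minimum; the structures are the gas-phase ones throughout, and a solvent model is laid on them in single-point calculations. For this step a barrier of 26.0 kcal/mol in a conductor-like polarizable continuum model of acetonitrile stands beside one of 25.6 kcal/mol in the SMD (solvation model based on density) continuum model of acetonitrile, and the shift is -0.4 kcal/mol. In the class as counted, 99 steps, a median shift of -0.6 kcal/mol is found, and a span of -0.7 kcal/mol to -0.3 kcal/mol for eight of ten; this step belongs to those counted and lies within that span. Should a further step of the class come up, the estimate of the barrier in the SMD model of acetonitrile is the value in the conductor-like model of acetonitrile less 0.6 kcal/mol; the margin on that is 0.3 kcal/mol (so far does the span reach from its median); the margin takes up the spread of the shift: how near a continuum model comes to a real solvent is another matter. On the present step 26.0 kcal/mol less 0.6 kcal/mol comes out at 25.4 kcal/mol; the calculation in the SMD model of acetonitrile gives 25.6 kcal/mol; the gap, 0.2 kcal/mol, lies inside the margin; without the 0.6 kcal/mol of the rule the gap is 0.4 kcal/mol.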